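What happens to the atoms in this step, and what barrier does it carry?

Start with the groups on the reacting atoms as drawn, in `C[N:2]([N:6]=O)[O:8][CH3:1]>>C[N:2]([N+:6](=O)[CH3:1])[O-:8]`: the nitrogen N2 of the reactant carries a methyl group, a nitroso group through N6 and a methoxy group through O8.

What changes in this step is this: a carbon-nitrogen bond forms and a carbon-oxygen bond breaks; the class of this step holds steps that start from one molecule, taken from two public data sets and computed anew, that share one pattern of such changes with it.

Of a structure only the changing bonds, and which of them have an atom in common, decide on membership; 10 non-hydrogen atoms is the largest member's size.

Now take the reacting atoms one by one. C1 is the methyl carbon of the methoxy group, and it bears three hydrogens. O8 is bonded to C1 and to N2, and it is uncharged in the reactant. N6 is bonded to N2 and has a double bond to its own oxygen, and it is uncharged as well. C1 and N6 are unbonded in the reactant, with O8 and N2 lying between them along the chain. There is one molecule on each side of the arrow. In this step the methyl group passes from oxygen to nitrogen: C1-O8 breaks and C1-N6 forms, and the two bonds share C1. What is new in the product is the methyl group on N6, which now bears a formal positive charge beside its double bond to oxygen, and a formal negative charge on O8, whose one remaining bond is to N2.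

Counted from the minimum at the reactant end of the path: electronic energies, gas phase, geometries from B3LYP-D3(BJ)/def2-SVP throughout.

This step's barrier reads 49.8 kcal/mol at B3LYP/def2-SVP and 49.3 kcal/mol at B3LYP-D3(BJ)/def2-SVP, a move by -0.5 kcal/mol.

Of its class 120 steps are computed alike: for them that move has a median of -0.8 kcal/mol, and eight of ten lie between -1.8 kcal/mol and -0.2 kcal/mol: this step lies inside that span.

Here the allowance outweighs the class's median move, -0.8 kcal/mol; the barrier at B3LYP-D3(BJ)/def2-SVP of a next step computed alike is estimated by its barrier at B3LYP/def2-SVP with the class's median added, give or take 1.0 kcal/mol: in the class itself that held for eight of ten or more of the steps.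

Two distances for this step: 0.5 kcal/mol between its barriers at B3LYP/def2-SVP and at B3LYP-D3(BJ)/def2-SVP as they stand, 0.3 kcal/mol once the median is added (49.0 kcal/mol): the latter is within the allowance.

The 120 steps counted include this step.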